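Here is the molecule, the same drawing at both ends of the motion: `c1[c:2]([c:1](-[c:6]2[cH:8]cnc3[nH]c(C4CCN([C@H]5CC[C@H](C(O)=O)CC5)CC=4)[cH:7][c:5]32)[cH:3]c(F)c1)[O:10]C`. Begin at the carboxylic acid on the cyclohexane ring and walk across that ring to the nitrogen of the tetrahydropyridine. From the alkene carbon of that ring the path enters the pyrrole half of a fused azaindole, crosses the ring fusion into the six-membered half, and reaches C6. There a phenyl ring attaches through C1, with fluorine on the carbon next to C3. That bond, C1-C6, is the moving part. What happens here is a biaryl-type turn through the plane. Around C1-C6, C2 bears a methoxy group, C3 bears a hydrogen, C5 belongs to a fused ring and C8 bears a hydrogen. The origin of coordinates and energies is a neural network potential named OrbMol v2.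

The forecaster had only the drawing and the motion to go on. It reasoned that the phenyl side had a single real ortho group, the methoxy, and that in the flat form its oxygen pressed against H8 while H3 pressed against H7. It judged neither contact severe: the oxygen was compact, its methyl could stay turned away from the biaryl bond, and a slightly polarised hydrogen on the electron-poor pyridine ring might tolerate the oxygen fairly well. The peri contact looked cheap as well, with the five-membered ring splaying H7 outward. It then took the barrier of an unsubstituted biaryl as a baseline, added a larger share for the oxygen contact and a lesser share for the peri contact, and allowed for some relief through in-plane bending and bond stretching. It gave the far groups, the tetrahydropyridine, the cyclohexane acid and the fluorine, almost no say, and it pictured fast rotation from a start clearly more turned than plain biphenyl.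

Now to what the calculation found, point by point. The angle between the two ring planes reads 0° in the transition state, against about 50° before the turn and about 50° after the turn. At the saddle point C2 faces C8 and C3 faces C5. The torsion angle C2-C1-C6-C5 measures 180° at the saddle. At the transition state, where C2 meets C8, O10···H8 is down to 1.99 Å; at the transition state, where C3 meets C5, H3···H7 is down to 1.72 Å. Look next at the bond itself and the angle beside it. C1-C6 runs from 1.48 Å before the turn to 1.50 Å at the transition state and to 1.48 Å after the turn, and the angle C2-C1-C6 is 122° before the turn, 126° in the transition state and 122° after the turn. Now the energy. Energies are gas-phase electronic energy, measured from the starting minimum. The molecule makes a climb of 7.8 kcal/mol to the saddle point. The barrier rests on a single starting conformer. The end lies at 0.0 kcal/mol against the start, which counts as level. The potential approximates ωB97M-V with def2-TZVPD. Then the forecast against these figures. On the barrier the forecaster gave 6.0 kcal/mol, which is 1.8 kcal/mol too low. For the twist at the start the guess came to 53°, about 3° too wide. Only this passage was computed, not the one that brings C2 past C5.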